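Question: which bonds does the step `FC(F)(F)[C:9]#[N+:8][N-:5]c1ccccc1.FC(F)(F)[N:6]=[CH2:1]>>FC(F)(F)[C:9]1=[N:8][N:5](c2ccccc2)[CH2:1][N:6]1C(F)(F)F` make and break, and what stands at the reacting atoms?

As drawn, from left to right, this step is a 1,3-dipolar cycloaddition of a nitrile imine to an imine.

C9-N6 and N5-C1 are the two bonds that have to be made. C9-N6 joins the carbon of the nitrile imine to the nitrogen of the imine, and N5-C1 joins the nitrogen at the other end of the nitrile imine to the carbon of the imine.

The left side holds two separate molecules. The nitrile imine `FC(F)(F)[C:9]#[N+:8][N-:5]c1ccccc1` is an open chain of C9, N8 and N5, with a formal plus charge on N8 and a formal minus charge on N5. C9 carries a trifluoromethyl group, N5 carries a phenyl group, and N8 carries no substituent. The imine `[CH2:1]=[N:6]C(F)(F)F` has a trifluoromethyl group on N6, and C1 is a methylene end with two hydrogens.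

The right side holds one molecule, `FC(F)(F)[C:9]1=[N:8][N:5](c2ccccc2)[CH2:1][N:6]1C(F)(F)F`, with a five-membered ring of three nitrogens and two carbons: C9, N8, N5, C1 and N6. It carries no formal charge. N6 is bonded to both ring carbons, and C1 is the one ring atom with hydrogens. No pair of atoms bonded on the left stands apart on the right. What is gone is multiple bonding in two places: C9-N8, triple on the left, drops to a double bond, and N6-C1 drops to a single bond.

The energies are electronic, in the gas phase; each reaction energy is taken between the separate, relaxed molecules of the two sides; both levels are run on one set of geometries, from B3LYP-D3(BJ)/def2-SVP.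

This step's reaction energy reads -62.1 kcal/mol at B3LYP-D3(BJ)/def2-SVP and -63.8 kcal/mol at ωB97M-V/def2-TZVP; that is a shift of -1.7 kcal/mol.

Among the 49 steps counted for this class, the same change of level shifts the reaction energy by -3.0 kcal/mol in the median, by -4.9 kcal/mol to -1.7 kcal/mol in eight of ten; this step, one of those counted, lies at the upper end of that span.

As to a further step of the class, its reaction energy at B3LYP-D3(BJ)/def2-SVP less 3.0 kcal/mol stands for the one at ωB97M-V/def2-TZVP, give or take 1.9 kcal/mol (how far that span reaches from its median); it is the shift's spread that the margin measures: how near either level comes to the true value is another matter.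

Worked on this step, -62.1 kcal/mol less 3.0 kcal/mol makes -65.1 kcal/mol; the value computed at ωB97M-V/def2-TZVP is -63.8 kcal/mol, 1.3 kcal/mol away, inside the margin.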